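In `Fc1cccc([C:9]2=[C:4](C(F)(F)F)[C@@H:7]3CC[C@H:1]2[C:6]3=[O:3])c1>>[O+:3]#[C-:6].Fc1cccc([C:9]2=[CH:1]CC[CH:7]=[C:4]2C(F)(F)F)c1`, a meta-fluorophenyl group sits on C9 and a trifluoromethyl group on C4, and these two carbons share the one carbon-carbon double bond of the reactant outside its aromatic ring. Beside them stand two methine carbons, each carrying one hydrogen: C1 is bonded to C9, and C7 is bonded to C4. C1 and C7 are linked in two ways, through a chain of two methylene groups and through the carbonyl carbon C6, which carries O3. The reactant is a ketone in which the carbonyl carbon has these two methine carbons as its neighbours. One molecule of this ketone gives two product molecules. In the reaction C1-C6 breaks and C7-C6 breaks in the same step, and C6 departs with O3 as carbon monoxide. C1-C9 rises to a double bond, C4-C7 rises to a double bond, C6-O3 rises to a triple bond, and C9-C4 drops to a single bond. The remaining product has a six-membered carbon ring holding two conjugated double bonds, and C1 and C7 are now alkene carbons with one hydrogen each. For this reaction's class there is a card (the numbers of one class's reactions, counted together), made from 53 reactions that we computed ourselves; as drawn, each is a cheletropic loss of carbon monoxide from a cyclic ketone to a diene; they all start from a norborn-2-en-7-one with hydrogen or a methoxy, methoxycarbonyl, methyl, phenyl or trifluoromethyl group on a double-bond carbon of the ring; their size: 14 to 20 non-hydrogen atoms in all. Among the card's reactions the group on the other double-bond carbon changes. A barrier counts from the minimum at the reactant end of the path; all energies are electronic, at ωB97M-V/def2-TZVP//B3LYP-D3(BJ)/def2-SVP in the gas phase. On the card the middle eight tenths of the barriers run from 36.0 kcal/mol to 39.9 kcal/mol, around a median of 37.9 kcal/mol. Estimating each member by the median of all the others gives a mean absolute error of 1.2 kcal/mol, and 81% of the members come out within two kcal/mol. The card's estimate for this reaction, made without it, comes to 37.9 kcal/mol. This reaction's own calculation finds a barrier of 37.8 kcal/mol. Held against the range that eight in ten of the card's barriers fill, this barrier lies inside it. The estimate missed by 0.1 kcal/mol, too high; that is smaller than the card's mean error of 1.2 kcal/mol. For the two breaking bonds the card keeps two counts: one of the shorter and one of the longer in each reaction; at the saddle point, for the shorter breaking bond (C1-C6 here) eight of ten of the card's reactions have 2.03 Å to 2.10 Å, the card estimates 2.07 Å, and the calculation gives 2.08 Å; for the longer breaking bond (C7-C6 here) eight of ten of the card's reactions have 2.11 Å to 2.23 Å, the card estimates 2.14 Å, and the calculation gives 2.12 Å.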